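The ethyl member is `CC[N+:8](=[CH2:7])[O-:1].N#CC[CH:3]=[CH2:9]>>CC[N:8]1[CH2:7][C@@H:3](CC#N)[CH2:9][O:1]1` and the phenyl member is `c1ccc([N+:8](=[CH2:7])[O-:1])cc1.N#CC[CH:3]=[CH2:9]>>N#CC[C@@H:3]1[CH2:7][N:8](c2ccccc2)[O:1][CH2:9]1`. One class holds both reactions shown: taken from left to right as drawn, either one is a 1,3-dipolar cycloaddition of a nitrone to an alkene.

Both reactions have the same alkene on the left-hand side: a terminal double bond between C3 and C9, with a cyanomethyl group on C3 and C9 as the methylene end. Its partner in each case is a nitrone, in which the methylene carbon C7 is double-bonded to N8, N8 carries the formal positive charge, and O1, singly bonded to N8, carries the formal negative charge. Two molecules stand on the left-hand side and one on the right-hand side: a neutral five-membered ring that runs from N8 through C7, C3, C9 and O1 back to N8. The right-hand side has two bonds that the left-hand side lacks: C7-C3 is a new bond, and O1-C9 is a new bond. The C7-N8 double bond drops to a single bond, and the C3-C9 double bond drops to a single bond. The one group that is changed stands on N8: an ethyl group in the ethyl member, a phenyl group in the phenyl member. On both sides it is bonded directly to N8, an atom whose bond to C7 changes, and it sits next to C7 and O1, the nitrone atoms that take up the new bonds.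

Only the kind of energy changes; level and medium stay B3LYP-D3(BJ)/def2-SVP and the gas phase; structures are not part of the comparison: reactants and products are those of B3LYP-D3(BJ)/def2-SVP, and so are the harmonic frequencies; a reaction energy is, for both members, the difference between the separate, relaxed molecules of the two sides, left-hand side subtracted from right-hand side; a difference of 1.0 kcal/mol or less is too close to call; above that, the lower reaction energy is the more negative or less positive one; each free energy is that of ideal gases at 1 atm and 298.15 K; two molecules end as one in both reactions: translation and rotation are given up for vibration, a loss of entropy that the free energy counts and the electronic energy does not. For the reaction energy in electronic energy the calculation returns -30.4 kcal/mol for the ethyl member and -37.2 kcal/mol for the phenyl member; the two differ by 6.8 kcal/mol, with the phenyl member the lower. The reaction energies in free energy are -13.1 kcal/mol (the ethyl member) and -19.2 kcal/mol (the phenyl member); the phenyl member's reaction energy is the lower of the two, by 6.1 kcal/mol. On paper, the phenyl member's reaction forwards and the ethyl member's backwards add up to an exchange, whose energy is the phenyl member's reaction energy less the ethyl member's. The ethyl member's reaction energy shifts by +17.3 kcal/mol between electronic energy and free energy; the phenyl member's shifts by +18.0 kcal/mol; that takes the difference from -6.8 kcal/mol to -6.1 kcal/mol: a change of 0.7 kcal/mol. For 286 pairs from 353 reactions of the class, a reaction energy shifts by 17.5 kcal/mol in the median, a difference by 0.5 kcal/mol (sizes only); eight in ten differences change by 1.0 kcal/mol at most; for the 195 pairs that can be ranked in electronic energy, the ranking in free energy is the same in 174, reversed in none and too close to call in 21; this pair was itself counted. Looking ahead to the next pair of this class, carry the difference in electronic energy over unchanged; eight times out of ten the difference in free energy lies within 1.0 kcal/mol of that; of the 195 ranked pairs the ranking survives in 174; the 0.5 kcal/mol of a difference compares with 17.5 kcal/mol for a reaction energy on its own: at least double; whether the harmonic treatment is right in itself, these counts do not say. For this pair the rule is off by 0.7 kcal/mol, a miss within the 1.0 kcal/mol that covers eight pairs in ten; the phenyl member stays the lower member, in electronic energy and in free energy.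

How often such an estimate holds was counted on some computed cases of the class; for further cases it may hold less often.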